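Bonds to make in `[F:3][C:5][F:2].CC(C)(F)[C:8]#[CH:7]>>CC(C)(F)[C:8]1=[CH:7][C@@:5]1([F:3])[F:2]`: C5-C7 and C5-C8, with none to break. The step drawn here, read from left to right, is an addition of a singlet carbene to an alkyne (a cyclopropene forms). The carbene is difluorocarbene, `[F:3][C:5][F:2]`: C5 is bonded to two atoms, F2 and F3, and is the one carbon of that molecule. The alkyne, `[CH:7]#[C:8]C(C)(C)F`, has its triple bond between C7 and C8. C7 is the terminal end and bears one hydrogen. C8 bears a saturated carbon that carries two methyl groups and a fluorine. Both new bonds end at C5, the carbon the carbene brings. C5-C7 and C5-C8 close a three-membered ring of C5, C7 and C8 in `CC(C)(F)[C:8]1=[CH:7][C:5]1([F:3])[F:2]`. C7-C8 is a double bond inside that ring, and C5 now bears four atoms: F2, F3, C7 and C8. The two barriers are taken from the separated molecules; one level serves throughout, B3LYP-D3(BJ)/def2-SVP in the gas phase, for geometries and harmonic frequencies too; in this class two molecules meet at the saddle point. No vibration is ever at rest; what all of them keep at absolute zero is the zero-point energy, and its change enters the barrier. With zero-point energy the barrier of this step reads 5.4 kcal/mol, in electronic energy 4.8 kcal/mol: they differ by the correction, +0.6 kcal/mol. 94 steps of the class are counted: their median correction is +0.8 kcal/mol, and four of five run from +0.6 kcal/mol to +0.9 kcal/mol; this step's correction lies at the lower end of that range. To estimate a further step of this class, add 0.8 kcal/mol to its electronic barrier and expect to be within 0.2 kcal/mol, as for at least four in five counted steps. 4.8 kcal/mol plus 0.8 kcal/mol makes 5.6 kcal/mol; computed: 5.4 kcal/mol; the gap, 0.2 kcal/mol, lies inside the margin.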